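Notes on this one, straight off the drawing: `N#CC[N:6]=[N+:3]=[N-:2].Fc1c(F)c(F)c(C[C:8]#[CH:4])c(F)c1F>>N#CC[n:6]1[n:3][n:2][cH:4][c:8]1Cc1c(F)c(F)c(F)c(F)c1F`. N6 is the azide nitrogen that carries the cyanomethyl group, N2 is the terminal azide nitrogen with nothing on it, and N3 sits between them. N3 is drawn with a positive formal charge and N2 with a negative one; the product as drawn carries neither charge. On the alkyne side, C4 is the terminal carbon with its one hydrogen, and C8 is the internal carbon, which carries a methylene linked to the pentafluorophenyl ring. The cyano group and the five fluorines look the same on both sides of the drawing.

Two bonds form, N6-C8 and N2-C4. The product as drawn has a five-membered ring made of three nitrogens and two carbons. N6 and C8 are neighbours in that ring, which puts the cyanomethyl group and the methylene bearing the fluorinated ring on adjacent ring atoms. C8-C4 is a triple bond in the alkyne and N3-N2 a double bond in the azide, and both of them stand in the ring of the product.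

The step drawn here, read from left to right, is a 1,3-dipolar cycloaddition of an azide to an alkyne.

The setting, unless another is named: electronic energy, B3LYP-D3(BJ)/def2-SVP, the gas phase, with a barrier measured from the complex of the two partners. Also, by bond order is meant the Wiberg bond order in the IAO basis.

Along the path, the atoms to watch are N6 with C8 and N2 with C4. Once 25% of the stretch of the path in which the bonds change lies behind, the electronic energy at B3LYP-D3(BJ)/def2-SVP in the gas phase has come to 17.6 kcal/mol above the complex of the two partners; N6-C8 measures 2.32 Å (bond order 0.20), N2-C4 measures 2.13 Å (0.29).

Where does the transition state lie? The transition state is reached at 29% of the stretch of the path in which the bonds change.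

How far have the two forming bonds come by then? The two forming bonds have made 22% of their change in bond order at the transition state, on average: by that measure (under 40% early, over 60% late) it is early; where it lies on the way, in per cent of the stretch, is another measure.

How high is the barrier? The climb comes out as a 17.7 kcal/mol barrier above the complex of the two partners, in electronic energy at B3LYP-D3(BJ)/def2-SVP in the gas phase. Beside it stands a 22.6 kcal/mol barrier above the complex of the two partners, in electronic energy at ωB97M-V/def2-TZVP//B3LYP-D3(BJ)/def2-SVP in the gas phase.

The path runs in one stage.

Look again at N6-C8 and N2-C4: once 96% of the stretch of the path in which the bonds change lies behind, the electronic energy at B3LYP-D3(BJ)/def2-SVP in the gas phase has come to 53.3 kcal/mol below the complex of the two partners; N6-C8 measures 1.52 Å (bond order 1.11), N2-C4 measures 1.39 Å (1.27).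

At 96% of that stretch the path is not yet at its end: the energy there lies 15.3 kcal/mol above the minimum at the product end of the path. The step has a reaction energy that comes to -68.6 kcal/mol between the minima at the two ends of the path, in electronic energy at B3LYP-D3(BJ)/def2-SVP in the gas phase.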